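In `COC[C:7]([C-:6](C#N)[N+:3](c1ccccc1)=[CH2:8])=[O:9]>>COC[C:7]1=[C:6](C#N)[N:3](c2ccccc2)[CH2:8][O:9]1`, a cyano group and the nitrogen N3 sit on the carbanionic carbon C6, and the third neighbour of C6 is C7, a carbonyl carbon that carries a methoxymethyl group. As drawn, from left to right, this step is a ring closure of an acyl azomethine ylide to a 4-oxazoline. The reactant `[CH2:8]=[N+:3](c1ccccc1)[C-:6](C#N)[C:7](=[O:9])COC` is an open chain in which O9, C7, C6, N3 and C8 stand in a row: O9 is double-bonded to C7, C7 is single-bonded to C6, C6 is single-bonded to N3, and N3 is double-bonded to C8. The drawing places a formal negative charge on C6 and a formal positive charge on N3, which bears a phenyl group besides C6 and C8. C8 is a methylene end, and O9, the carbonyl oxygen, is bonded to C7 alone. The two ends of the row, O9 and C8, are the atoms that join. C8-O9 forms as the new bond. In the same step C7-O9 drops to a single bond, N3-C8 drops to a single bond, and C6-C7 rises to a double bond. The product `COC[C:7]1=[C:6](C#N)[N:3](c2ccccc2)[CH2:8][O:9]1` bears no formal charge and carries a new five-membered ring, closed through O9 and C8; C8 is now a methylene between N3 and O9, and C7 bears O9 as a ring oxygen alongside the methoxymethyl group. Both barriers are electronic energies in the gas phase, counted from the reactant at its lowest located minimum, on geometries from B3LYP-D3(BJ)/def2-SVP. From M06-2X/def2-TZVP to ωB97M-V/def2-TZVP this step's barrier goes from 7.7 kcal/mol to 5.4 kcal/mol: by -2.3 kcal/mol. The moves of 55 steps computed alike in its class have the median -2.7 kcal/mol; eight of ten of those steps lie between -2.9 kcal/mol and -2.1 kcal/mol: this step lies inside that span. Take the barrier at M06-2X/def2-TZVP of a next step computed alike and add the median of its class; the barrier at ωB97M-V/def2-TZVP should lie within 0.6 kcal/mol of that: eight of ten or more of the steps counted came within the allowance. By themselves this step's two barriers differ by 2.3 kcal/mol; the class's median added gives a sum of 5.0 kcal/mol, 0.4 kcal/mol away: within the allowance. This step is not among the 55 steps counted.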